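`C=[C:5]([CH:7]=[C:9](O)O)[CH2:3][CH3:2]`

C9-H2 forms, C2-H2 breaks and C3-C5 breaks in this reaction: `C=[C:5]([CH:7]=[C:9](O)O)[CH2:3][CH3:2]>>[CH2:2]=[CH2:3].C=[C:5]=[CH:7][CH:9](O)O`. Sorted by what happens to the bonds, this step stands with steps that start from one molecule, from two public data sets, recomputed at one level, in which likewise a carbon-hydrogen bond forms, a carbon-carbon bond breaks, a carbon-hydrogen bond breaks, two carbon-carbon single bonds become double bonds and a carbon-carbon double bond becomes a single bond. For the class it counts which bonds change and which of them share an atom, nothing else in the molecule; no member has more than 10 non-hydrogen atoms. The starting material is one open-chain molecule with six carbons and two oxygens. C9 carries two hydroxyl groups and is double-bonded to C7, a carbon with one hydrogen. C7 is joined by a single bond to C5, which bears a terminal methylene group through a double bond and an ethyl group through C3. In that ethyl group C3 is the methylene carbon and C2 the methyl end, with H2 among its three hydrogens. The ethyl group comes away as ethene, in which C3-C2 rises to a double bond. C5-C7 rises to a double bond and C9-C7 drops to a single bond. The second product is an allene: C5 now has double bonds on both sides, to the methylene carbon and to C7, and C9 is a saturated carbon bearing the former H2 and the two hydroxyl groups. At the saddle point, H2, C2, C3, C5, C7 and C9 form a ring of six atoms. The two barriers are taken from the minimum at the reactant end of the path; one level serves throughout, B3LYP-D3(BJ)/def2-SVP in the gas phase, for geometries and harmonic frequencies too; in this class one molecule passes through the saddle point. The energy that vibrations keep at absolute zero, the zero-point energy, differs between starting point and saddle point: that difference is added to the electronic barrier. The electronic barrier of this step, 73.2 kcal/mol, becomes 68.8 kcal/mol with zero-point energy: the correction amounts to -4.4 kcal/mol. 41 of this class's steps give a median correction of -4.3 kcal/mol; their middle four fifths span -5.2 kcal/mol to -3.6 kcal/mol; the step told here lies inside that range. To estimate a further step of this class, take 4.3 kcal/mol off its electronic barrier and expect to be within 0.9 kcal/mol, as for at least four in five counted steps. Tried on this step: 73.2 kcal/mol with 4.3 kcal/mol taken off comes to 68.9 kcal/mol; the calculation gives 68.8 kcal/mol: 0.1 kcal/mol off, inside the margin.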